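Let us begin with what the forecaster has on the board: the drawn structures of both sides, the bonds that change, the level and the medium. It has no number from the calculation, so every distance and every energy has to come from the drawing. Here is the step as we write it out for ourselves: `O=[S@:6]1[O:2][CH2:7][CH:5]=[CH:4][C@H:9]1Cc1ccccc1>>O=[S:6]=[O:2].c1ccc(C/[CH:9]=[CH:4]/[CH:5]=[CH2:7])cc1`. The step drawn here, read from left to right, is a retro-hetero-Diels-Alder loss of sulfur dioxide from a sultine to a diene.

Let us read the left side slowly. The ring has six atoms as drawn: S6, O2, C7, C5, C4 and C9. S6 carries a further oxygen as a double bond, C9 carries the benzyl group, and C7 is a methylene end. The one carbon-carbon double bond of the ring is C4-C5. On the right side the ring is gone. Two bonds break, C9-S6 and C7-O2, and S6 and O2 leave with the other oxygen as sulfur dioxide. The four carbons C9, C4, C5 and C7 remain as the diene, with the benzyl group still on C9. In the drawing, C4-C5 drops to a single bond, C9-C4 rises to a double bond, C5-C7 rises to a double bond, and O2-S6 rises to a double bond.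

What can we say from that alone? The forecaster reasoned that the carbon-sulfur bond would begin longer and weaker than the carbon-oxygen bond. It reasoned that sulfur would tolerate partial negative charge well. One would then expect the carbon-sulfur bond to be strongly stretched at the transition state. The carbon-oxygen bond should stretch much less. The forecaster judged that the cycloreversion of this ring should be facile. It reasoned that the benzyl group on C9 would slightly weaken the carbon-sulfur bond and would keep the barrier on the low side. The forecaster concluded that the diene should be only partly formed at the transition state and that the transition state should be central.

Now we open the calculation and walk along the path. The saddle point carries a single imaginary frequency of 397i cm-1, and the path runs in one stage. Of the stretching of the two breaking bonds in the imaginary mode, C7-O2 makes up 80%.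

We take the sulfur side of the ring next. Along the computed path we read C9-S6 at 1.87 Å at the reactant end of the path, and then C9-S6 at 2.31 Å at the transition state. The forecast of 2.65 Å for C9-S6 was 0.34 Å too long.

We go round the ring to the oxygen side. The optimised structures have C7-O2 at 1.43 Å at the reactant end of the path and C7-O2 at 1.93 Å at the transition state. On this second distance, the forecast of 2.05 Å for C7-O2 was 0.12 Å too long, which counts as a hit. But the guess that the carbon-oxygen bond would stretch much less than the carbon-sulfur bond does not hold: C7-O2 lengthens slightly more than C9-S6.

Turning to the energies, what follows is enthalpy at ωB97M-V/def2-TZVP on geometries from B3LYP-D3(BJ)/def2-SVP in the gas phase wherever nothing else is named, with each barrier counted from the reactant at its lowest located minimum. For the two ends of the step, the calculation gives a reaction energy in enthalpy between the separate, relaxed molecules of the two sides at ωB97M-V/def2-TZVP//B3LYP-D3(BJ)/def2-SVP in the gas phase that comes to 6.8 kcal/mol. The climb itself comes out as a barrier of 25.0 kcal/mol in enthalpy above the reactant at its lowest located minimum at ωB97M-V/def2-TZVP//B3LYP-D3(BJ)/def2-SVP in the gas phase. The blind forecast of 22.0 kcal/mol for the barrier in enthalpy above the reactant at its lowest located minimum at ωB97M-V/def2-TZVP//B3LYP-D3(BJ)/def2-SVP in the gas phase was 3.0 kcal/mol too low.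

How far have the bonds come at the saddle point? Bond orders are Wiberg bond orders in the IAO basis and charges are IAO charges, at B3LYP-D3(BJ)/def2-SVP. For the two breaking bonds, the bond order of C9-S6 at the transition state, 0.38, and that of C7-O2, 0.43, are about the same. Along the carbon chain we find C9-C4 with a bond order of 1.36 at the transition state, C5-C7 with a bond order of 1.40 and C4-C5 with a bond order of 1.46. The departing sulfur unit has O2-S6 with a bond order of 1.10. C9-S6 stands at 55% of its change in bond order, and C7-O2 stands at 56% of its change in bond order. On average the two breaking bonds stand at 55% of their change in bond order, and the saddle point has a synchronicity of 1.00 at the transition state. The blind forecast that the transition state would be central holds: the transition state is central.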